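The forecaster thought first of a formyl group shifting from carbon to nitrogen while an alkyne is released. The forecaster reasoned that four atoms forced into one small ring at the saddle point should make such a step costly. It reasoned that a great deal of bonding would be in flux at once, and that nothing would compensate for it. The forecaster argued that the reactant should be held together by its conjugation and by the nitrogen lone pair, and that this support would be largely gone at the saddle point. The hydroxyl group on nitrogen and the methyl group were expected to help only weakly. The forecaster judged that the two products would be less stable than the reactant, so it expected an uphill step. From that the forecaster inferred that the transition state should be late, that the new nitrogen-carbon bond should already be fairly short there, and that the breaking nitrogen-carbon bond should be well stretched. The barrier was expected to be high.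

Now the structures themselves. The reactant is `C/[C:9](=[CH:3]/[CH:4]=O)[NH:2]O`, and the products are `C[C:9]#[CH:3]` and `O=[CH:4][NH:2]O`. Reading one side against the other, N2-C4 forms, C4-C3 breaks and N2-C9 breaks. The atoms N2, C4, C3 and C9 make up the ring of four at the saddle point.

What does that ring look like? The calculation gives N2-C4 at 1.54 Å and C4-C3 at 1.76 Å and N2-C9 at 2.13 Å at the transition state. Lengths alone do not say how much bonding is left, and for that a convention is needed: the charges are IAO charges and the bond orders are of Wiberg's kind, in the IAO basis, at B3LYP-D3(BJ)/def2-SVP on the data set's geometries. For the new bond the calculation gives a bond order of 0.84 for N2-C4 at the transition state. For the two breaking bonds, the bond order of N2-C9 at the transition state, 0.27, is smaller than that of C4-C3, 0.59. The remaining side of the ring shows a bond order of 2.21 for C9-C3 at the transition state. On how far each has come: N2-C4 has made 65% of its change in bond order, and C4-C3 has made 52% of its change in bond order. For the other breaking bond, N2-C9 has made 79% of its change in bond order. On the two breaking bonds set side by side: at the transition state, C4-C3 is less advanced than N2-C9. As an overall figure, on average the three forming and breaking bonds stand at 65% of their change in bond order at the transition state. The calculation also gives a synchronicity of 0.90 at the transition state. The charges around the ring come out as a charge of 0.27 e on C4 at the transition state and a charge of -0.24 e on C3. The other two ring atoms carry a charge of 0.17 e on C9 and a charge of -0.21 e on N2.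

Next comes the question of how high this saddle point stands. A word on the convention: unless something else is named, an energy here is an electronic energy at B3LYP-D3/TZVP in the gas phase, and a barrier is counted from the reactant as the data set optimised it on its own. The energies are the RGD1 data set's own, at B3LYP-D3/TZVP; the set assigned the saddle point to this reaction with a trained classifier and reports no path followed from it at a DFT level; bond orders and charges are ours, at B3LYP-D3(BJ)/def2-SVP on the data set's geometries. For the forward step the calculation gives a barrier of 81.6 kcal/mol in electronic energy at B3LYP-D3/TZVP in the gas phase (above the reactant as the data set optimised it on its own). Between the two sides it gives a reaction energy of 38.1 kcal/mol in electronic energy at B3LYP-D3/TZVP in the gas phase (between the molecules of the two sides, each as the data set optimised it on its own). For the back reaction, propyne and the hydroxy formamide joining up again, it gives a reverse barrier of 43.5 kcal/mol in electronic energy at B3LYP-D3/TZVP in the gas phase (above the separate products, each as the data set optimised it on its own).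

That leaves the guesses, one at a time. On the height of the barrier: the blind forecast of 50.0 kcal/mol for the barrier in electronic energy at B3LYP-D3/TZVP in the gas phase (above the reactant as the data set optimised it on its own) came out 31.6 kcal/mol too low. On the new bond to nitrogen: the blind forecast of 1.80 Å for N2-C4 at the transition state came out 0.26 Å too long. On the old bond to nitrogen: the forecast of 1.95 Å for N2-C9 came out 0.18 Å too short. On where the saddle point lies: the blind forecast that the transition state would be late holds: the saddle point is late.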